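Let us put the reaction on the board and begin with what sits where. We draw the isopropyl member whole: `COC(=O)[CH:2]=[N+:3]=[N-:4].CC(C)[C:7]#[CH:9]>>COC(=O)[C@@H:2]1[N:3]=[N:4][C:7](C(C)C)=[CH:9]1`.

Take the molecule on the left, `COC(=O)[CH:2]=[N+:3]=[N-:4]`. Its chain of three atoms runs C2, N3, N4. C2 carries one hydrogen and the ester group. N3 carries the formal positive charge and N4 the formal negative one, and neither nitrogen bears a group. Now the alkyne, `CC(C)[C:7]#[CH:9]`. C9 is the terminal carbon, with its hydrogen. C7 is the other alkyne carbon, and the group that varies from member to member stands directly on it.

The product as drawn is `COC(=O)[C@H:2]1[CH:9]=[C:7](C(C)C)[N:4]=[N:3]1`. Reading across the arrow, two bonds form: C2-C9 and N4-C7. These two new bonds close a ring of five atoms, made of C2, N3, N4, C7 and C9. C2-N3 drops to a single bond. C9-C7 drops to a double bond. Every member of the series makes these changes on these atoms.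

What differs, then? The ester group on C2 stays put, and so does the hydrogen on C9. Only the group on C7 is exchanged, and C7 is the atom that meets N4. The four alkynes sort into two pairs by the atom joined to C7. A carbon stands there in the methyl member, `[CH:9]#[C:7]C`, and in the isopropyl member, `[CH:9]#[C:7]C(C)C`. An oxygen stands there in the methoxy member, `[CH:9]#[C:7]OC`, and in the ethoxy member, `[CH:9]#[C:7]OCC`. Inside the first pair, the carbon on C7 bears three hydrogens in one member, and two methyl groups and a hydrogen in the other. Inside the second pair, the oxygen bears a methyl group in one member and an ethyl group in the other.

That leaves us with some open questions. How high is the barrier for each member? Do the two pairs as drawn show up in the barriers? Which other quantity changes from member to member along with the barrier? We take these one quantity at a time.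

Ahead of any energy we fix our terms: the level is ωB97M-V/def2-TZVP//B3LYP-D3(BJ)/def2-SVP in the gas phase, the energies are given in electronic energy and a barrier is counted from the separated molecules, unless something else is named. How high, then, are the four climbs? The calculation gives them in rising order of the barrier in electronic energy above the separated molecules at ωB97M-V/def2-TZVP//B3LYP-D3(BJ)/def2-SVP in the gas phase: the methoxy member, 18.9 kcal/mol, and the isopropyl member, 19.1 kcal/mol, about the same; the methyl member, 20.2 kcal/mol, and the ethoxy member, 20.3 kcal/mol, about the same.

Next we turn to the two sides of the reaction, the separate molecules on the left and the ring on the right. In the calculation the four members stand in rising order of the reaction energy in electronic energy between the separate, relaxed molecules of the two sides at ωB97M-V/def2-TZVP//B3LYP-D3(BJ)/def2-SVP in the gas phase: the methoxy member, -58.5 kcal/mol; the ethoxy member, -57.1 kcal/mol; the isopropyl member, -49.0 kcal/mol; the methyl member, -47.9 kcal/mol.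

Does the reaction energy go along with the barrier here?

Among the four members, in three of the four pairs that differ in both, the lower barrier in electronic energy above the separated molecules at ωB97M-V/def2-TZVP//B3LYP-D3(BJ)/def2-SVP in the gas phase goes with the lower reaction energy between the separate, relaxed molecules of the two sides, in the other one with the higher.

Let us move on to the transition state itself. For what comes now, the bond orders are of Wiberg's kind, in the IAO basis and the charges are IAO charges, at B3LYP-D3(BJ)/def2-SVP. Where along the path do the four members stand? The transition state is early in all four members.

Our group sits on C7, and the atom bearing it is the natural place to begin. What charge does C7 hold in each member? The four line up in rising order of the charge on C7 at the transition state: the isopropyl member, -0.05 e, and the methyl member, -0.04 e, about the same; the ethoxy member, 0.11 e, and the methoxy member, 0.12 e, about the same.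

C9 is bonded to C7 and carries only its hydrogen in every member. What charge does it hold? For the two members with a carbon on C7 we find -0.25 e on C9 at the transition state of the isopropyl member and -0.24 e on C9 at the transition state of the methyl member. For the two with an oxygen on C7 we find -0.32 e on C9 at the transition state of the ethoxy member and -0.34 e on C9 at the transition state of the methoxy member.

That leaves the two new bonds themselves, one distance at a time. How long is C2-C9 at the transition state in each member? Across the series the optimised structures stand in rising order of the length of C2-C9 at the transition state: the methyl member, 2.20 Å, and the ethoxy member, 2.21 Å, and the isopropyl member, 2.21 Å, about the same; the methoxy member, 2.28 Å.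

And the other new bond, the one that reaches the carbon bearing the group? The computed structures run in rising order of the length of N4-C7 at the transition state: the methoxy member, 2.24 Å; the isopropyl member, 2.28 Å, and the methyl member, 2.28 Å, about the same; the ethoxy member, 2.38 Å.

Does the N4-C7 distance go along with the barrier here?

Among the four members, in every pair that differs in both, the lower barrier in electronic energy above the separated molecules at ωB97M-V/def2-TZVP//B3LYP-D3(BJ)/def2-SVP in the gas phase goes with the shorter N4-C7 distance at the transition state; in one further pair the barrier differs though that distance does not.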